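`C[C:3](=[CH2:1])[O:2][CH2:7]/[CH:6]=[CH:8]/c1ccncc1`

Ring to track, six atoms: C1, C3, O2, C7, C6, C8, and back to C1. The reactant, `C[C:3](=[CH2:1])[O:2][CH2:7]/[CH:6]=[CH:8]/c1ccncc1`, holds these six as an open chain running from C1 to C8; at the saddle point they form a boat-shaped ring. Note to self on what the molecule is: an ether. On one side of O2 sits C3, which carries a methyl group and is double-bonded to the methylene end, C1. On the other side sits the methylene carbon C7, joined to C6, and C6 is double-bonded to C8, drawn trans. C8 bears a pyridine ring, attached through the ring carbon across from the nitrogen. C1, C7 and C6 carry hydrogens alone. The pyridine nitrogen and the methyl carbon both lie outside the reacting ring.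

What happens at these atoms: C1-C8 forms and O2-C7 breaks. C3-O2 rises to a double bond, C7-C6 rises to a double bond, C1-C3 drops to a single bond, and C6-C8 drops to a single bond.

The product, `C[C:3]([CH2:1][C@@H:8](c1ccncc1)[CH:6]=[CH2:7])=[O:2]`, is a ketone with O2 as its carbonyl oxygen on C3. The methyl group stays on C3, and C1 is now a methylene link between C3 and C8. The pyridine ring stays on C8, which also holds one hydrogen, C1 and C6. These are four different groups, so C8 is a stereocentre, drawn here as one enantiomer. C6 and C7 make up a vinyl group on C8, with C7 as its methylene end.

42 reactions that we have computed ourselves make up a card of this reaction's class: each, as drawn, a Claisen-type [3,3]-sigmatropic rearrangement of an allyl vinyl or allyl aryl ether, sulfide or amine, each with a path that joins its two ends; all of them are computed here along the path that passes through a boat-shaped saddle point, start from a 2,6-disubstituted allyl vinyl ether, and vary in the (E) group on the end carbon of the allyl part, with a methyl group on the oxygen-bearing vinyl carbon. At ωB97M-V/def2-TZVP//B3LYP-D3(BJ)/def2-SVP in the gas phase, all energies are electronic; a barrier counts from the minimum at the reactant end of the path. The card's barriers have a median of 34.9 kcal/mol; eight of ten lie between 33.7 kcal/mol and 35.5 kcal/mol. The card's test on itself: each member is left out in turn and given the median of the others; the mean absolute error is 0.5 kcal/mol, and 98% of the estimates lie within two kcal/mol. For this reaction the estimate, the median of the other members, is 34.9 kcal/mol. The barrier from the calculation itself is 35.1 kcal/mol. Among the card's barriers this one lies inside the span that holds eight of ten. The estimate is 0.2 kcal/mol too low; this miss is smaller than the card's mean error, 0.5 kcal/mol. At the saddle point, for C1-C8 eight of ten of the card's reactions have 2.38 Å to 2.45 Å, the card estimates 2.42 Å, and the calculation gives 2.44 Å; for O2-C7 eight of ten of the card's reactions have 1.93 Å to 2.02 Å, the card estimates 1.97 Å, and the calculation gives 2.00 Å. The saddle point is central, judged by how far the bond changes have come.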